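Take `[H]/N=[CH:7]/[NH:8]N/[CH:3]=[N:9]\N>>[H]/N=[CH:7]/[N:9](N)[CH:3]1N[NH:8]1` and mark what has to be made and broken: N8-C3 and C7-N9 are the two bonds to make, and N8-C7 is the bond to break. Steps of two public data sets, computed anew, with the same pattern of forming, breaking and order-changing bonds between the same elements make up its class.

The reactant is one open, neutral chain of seven heavy atoms, five nitrogens and two carbons, with no ring in it. Read from the imine end, a nitrogen bearing one hydrogen is double-bonded to C7. C7 bears one hydrogen and is singly bonded to N8. N8 bears one hydrogen and is joined to an unlabelled nitrogen, which also bears one hydrogen and is joined to C3. C3 bears one hydrogen and is double-bonded to N9, and N9 carries a terminal amino group. The chain therefore holds two carbon-nitrogen double bonds, one at C7 and one at C3, with the nitrogen-nitrogen link between them.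

In this single step N8-C7 breaks, N8-C3 forms, C7-N9 forms, and C3-N9 drops to a single bond. At the saddle point the reacting atoms N8, C3, N9 and C7 form a ring of four atoms. The imine double bond at C7 and the nitrogen-nitrogen link stay as drawn, and every hydrogen stays on its atom.

The product is a neutral isomer of the reactant. New in it is a three-membered diaziridine ring of C3, N8 and the unlabelled nitrogen. N9 now bears C3, C7 and its amino group, all through single bonds, and C7 now bears N9 in place of N8.

The geometries come from B3LYP-D3(BJ)/def2-SVP; the barriers, electronic energies in the gas phase, count from the minimum at the reactant end of the path. 84.3 kcal/mol at B3LYP/def2-SVP, 83.3 kcal/mol at B3LYP-D3(BJ)/def2-SVP: this step's barrier moves by -1.0 kcal/mol between the two. Over 101 steps of the class, computed alike, that change has a median of -0.6 kcal/mol; its middle eight tenths run from -1.7 kcal/mol to +0.2 kcal/mol: this step lies inside that span. In eight of ten or more of these steps the class's median, added to the barrier at B3LYP/def2-SVP, gave the barrier at B3LYP-D3(BJ)/def2-SVP to within 1.1 kcal/mol: on a next step of the class computed alike allow for that much. For this step too the sum came within the allowance: 83.7 kcal/mol, 0.4 kcal/mol from its barrier at B3LYP-D3(BJ)/def2-SVP; taken as it is, the barrier at B3LYP/def2-SVP misses that at B3LYP-D3(BJ)/def2-SVP by 1.0 kcal/mol; this step is itself among the 101 steps counted.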